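`C[C@H:4](c1ccco1)[C:7](=O)[CH:2]=[N+:5]=[N-:9]`

The bonds that have to be made and broken, C4-C2, C4-C7 and C2-N5, are named by the atom labels of `C[C@H:4](c1ccco1)[C:7](=O)[CH:2]=[N+:5]=[N-:9]>>C[C@H:4](c1ccco1)[CH:2]=[C:7]=O.[N:5]#[N:9]`. The step drawn here, read from left to right, is a Wolff rearrangement. The reactant `C[C@@H:4]([C:7](=O)[CH:2]=[N+:5]=[N-:9])c1ccco1` is a diazo ketone: the carbonyl carbon C7 is bonded to C4 and to C2, and C2 carries one hydrogen and the diazo group, with N5 formally positive and N9 formally negative. C4 is a stereocentre; besides C7 it bears a methyl group, a hydrogen and a furan ring, joined through the ring carbon next to the ring oxygen. The bond C4-C7 breaks and C4 passes from C7 to C2, where the new bond C4-C2 forms. C2-N5 breaks in the same step, and N5 and N9 leave as dinitrogen, `[N:5]#[N:9]`, with N5-N9 drawn as a double bond in the reactant and as a triple bond in that product. C7-C2 rises to a double bond. The other product, `C[C@@H:4]([CH:2]=[C:7]=O)c1ccco1`, is a ketene, in which C2 bears C4 and one hydrogen and C7 bears the oxygen. Every barrier here is an electronic energy at B3LYP-D3(BJ)/def2-SVP; a solvent model enters by single points alone, on the geometries optimised in the gas phase; each barrier stands above the reactant at its lowest located minimum. This step's barrier stands at 42.4 kcal/mol in a conductor-like polarizable continuum model of acetonitrile and at 42.9 kcal/mol in the SMD (solvation model based on density) continuum model of acetonitrile, and the shift is +0.5 kcal/mol. Across the 110 steps counted in this class, the shifts centre on a median of +0.6 kcal/mol, with eight of ten inside +0.3 kcal/mol to +0.8 kcal/mol; this step belongs to those counted and lies within that span. For a further step that belongs to this class, the barrier in the SMD model of acetonitrile is estimated as the one in the conductor-like model of acetonitrile plus 0.6 kcal/mol, plus or minus 0.3 kcal/mol, the span's greatest distance from the median; what the margin covers is the shift's spread among the counted steps, not a model's error. With this step's own numbers the rule reads 42.4 kcal/mol plus 0.6 kcal/mol, or 43.0 kcal/mol; the calculation in the SMD model of acetonitrile gives 42.9 kcal/mol, and that leaves 0.1 kcal/mol, inside the margin; with nothing added the gap would be 0.5 kcal/mol. On the same geometries the more reliable ωB97M-V/def2-TZVP puts this step's gas-phase barrier 7.9 kcal/mol lower than B3LYP-D3(BJ)/def2-SVP does.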